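Which ring of atoms carries the bond changes in `Br[c:4]1o[cH:2][cH:5][cH:7]1.N#C/[CH:3]=[CH:6]/C#N>>N#C[C@H:3]1[C@@:4]2(Br)O[C@H:2]([CH:5]=[CH:7]2)[C@@H:6]1C#N`, and what does each reacting atom bear in the product? As drawn, from left to right, this step is a Diels-Alder reaction. At the saddle point the reacting atoms form a ring of six: C4, C7, C5, C2, C6 and C3. One molecule, `Br[c:4]1[cH:7][cH:5][cH:2]o1`, is a furan: its five-membered ring holds an oxygen between C4 and C2, C4 carries the bromine, and C2, C5 and C7 each carry a hydrogen. The drawing has double bonds at C4-C7 and C5-C2. Its partner, `N#C/[CH:3]=[CH:6]/C#N`, is fumaronitrile: C3 and C6 are joined by a double bond, and each carries a hydrogen and a cyano group. Two bonds form, C4-C3 and C2-C6. C3-C6, C4-C7 and C5-C2 each drop to a single bond, and C7-C5 rises to a double bond. New in `N#C[C@@H:6]1[C@@H:3](C#N)[C@:4]2(Br)[CH:7]=[CH:5][C@H:2]1O2` is a six-membered carbon ring with the oxygen as a bridge across it from C4 to C2; C4 now bears bromine, oxygen, C3 and C7, and C2 bears hydrogen, oxygen, C6 and C5.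

B3LYP-D3(BJ)/def2-SVP, gas phase, for energies, geometries and harmonic frequencies alike; in this class two molecules meet at the saddle point, and both barriers count from the separated molecules. At absolute zero the vibrations still hold energy, the zero-point energy; its change up to the saddle point corrects the electronic barrier. With zero-point energy the barrier of this step reads 15.4 kcal/mol, in electronic energy 14.2 kcal/mol: they differ by the correction, +1.2 kcal/mol. In the 3,922 steps counted for this class the median correction is +1.7 kcal/mol, four in five from +1.3 kcal/mol to +2.1 kcal/mol; this step's correction lies under that range. With only the electronic barrier of a further step in hand: add 1.7 kcal/mol, keep 0.4 kcal/mol as margin; at least four of five counted steps lay inside. Checked on this step itself: 15.9 kcal/mol from the rule, 15.4 kcal/mol from the calculation, a distance of 0.5 kcal/mol, outside the margin.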